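Consider the hydrogen shift `C[N:4]1CC(O)[CH2:6]1>>C[NH+:4]1C[C@H](O)[CH-:6]1`, treated at B3LYP-D3(BJ)/def2-SVP in the gas phase. What is the barrier, as electronic energy counted from the minimum at the reactant end of the path, and how long is each forming or breaking bond at the transition state?

The reactant `C[N:4]1CC(O)[CH2:6]1` is a four-membered ring holding one nitrogen, which bears a methyl group; a hydroxyl group sits on the ring carbon opposite the nitrogen. H6 is bonded to C6, and C6 is bonded directly to N4. In the product `C[NH+:4]1[CH-:6][C@@H](O)C1` the same hydrogen is bonded to N4, which now carries a formal positive charge, while C6 carries a formal negative charge. Two bonds change: C6-H6 breaks and N4-H6 forms. H6 moves between two neighbouring atoms, so the reacting atoms N4, H6 and C6 close a ring of three atoms at the saddle point.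

Does the shift pass through an intermediate? At this level, the path runs in one stage. What does the separation of charge cost? The calculation gives a reaction energy of 52.1 kcal/mol in electronic energy between the minima at the two ends of the path. Where along the path does the saddle point lie? At this level, the transition state is late, with a mean progress of 60% over the two forming and breaking bonds (by Wiberg bond order) at the transition state. How is charge distributed there? The calculation gives an IAO charge of -0.41 e on C6 and an IAO charge of 0.29 e on H6.

To sum up, the barrier is 73.7 kcal/mol in electronic energy, counted from the reactant, at B3LYP-D3(BJ)/def2-SVP in the gas phase. At the saddle point N4-H6 is 1.15 Å and C6-H6 is 1.39 Å.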